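I start with the frontier orbitals of the two molecules in `CC(C)(C)/[CH:4]=[CH:8]/[CH:9]=[CH2:7].FC(F)[CH:5]=[O:2]>>CC(C)(C)[C@H:4]1[CH:8]=[CH:9][CH2:7][O:2][C@@H:5]1C(F)F`. Partner A is `[CH2:7]=[CH:9]/[CH:8]=[CH:4]/C(C)(C)C`, which bears C4, C7, C8 and C9, and partner B is `[O:2]=[CH:5]C(F)F`, which bears O2 and C5. In the calculation, partner A has the HOMO of partner A at -6.2 eV at B3LYP-D3(BJ)/def2-SVP and the LUMO of partner A at -0.8 eV at B3LYP-D3(BJ)/def2-SVP. Partner B has the HOMO of partner B at -7.9 eV at B3LYP-D3(BJ)/def2-SVP and the LUMO of partner B at -1.9 eV at B3LYP-D3(BJ)/def2-SVP. Which orbital pair lies closer in energy? The gap from the HOMO of partner B to the LUMO of partner A at B3LYP-D3(BJ)/def2-SVP, 7.1 eV, is larger than the gap from the HOMO of partner A to the LUMO of partner B at B3LYP-D3(BJ)/def2-SVP, 4.3 eV.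

Now I name the step. As drawn, from left to right, this step is a hetero-Diels-Alder reaction of a diene with a heterodienophile.

Next I read the drawing. The tert-butyl group sits on C4. The difluoromethyl group sits on C5. C7 is the methylene end. Two bonds form: C4-C5 and C7-O2. C5-O2 drops to a single bond. C8-C9 rises to a double bond. C4-C8 and C9-C7 drop to single bonds. The product is a six-membered ring holding one oxygen. What do I need to know now? How long are the new bonds at the saddle point, and how far has each come?

The transition state is exo, and its reacting atoms form a ring of six. The optimised structure has 2.20 Å for C4-C5 and 1.97 Å for C7-O2 at the transition state. The finished ring has C4-C5 at 1.54 Å at the product end of the path and C7-O2 at 1.42 Å.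

I turn to bond orders. Bond orders are Wiberg bond orders in the IAO basis and charges are IAO charges, at B3LYP-D3(BJ)/def2-SVP. The bond order of C4-C5 at the transition state, 0.41, and that of C7-O2, 0.39, are about the same. C4-C5 has made 42% of its change in bond order at the transition state, and C7-O2 has made 41% of its change in bond order. I note a synchronicity of 0.98 at the transition state. The path has a single stage, and the saddle point is central.

Which partner gives electrons? Partner A has given up 0.24 e of charge at the transition state, and partner B has taken up 0.24 e of charge at the transition state.

Now the energy. What follows is electronic energy at ωB97M-V/def2-TZVP on geometries from B3LYP-D3(BJ)/def2-SVP in the gas phase, with each barrier counted from the separated molecules, wherever nothing else is named. How high is the climb? The calculation gives a barrier of 27.1 kcal/mol above the separated molecules, in electronic energy at ωB97M-V/def2-TZVP//B3LYP-D3(BJ)/def2-SVP in the gas phase.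

What does bending each partner into shape cost? The electronic distortion energy of partner B at B3LYP-D3(BJ)/def2-SVP in the gas phase, 16.5 kcal/mol, is smaller than that of partner A, 27.2 kcal/mol. I check the balance of cost and attraction. The 27.2 kcal/mol of electronic energy to distort partner A, the 16.5 kcal/mol of electronic energy to distort partner B and the electronic interaction energy of -25.7 kcal/mol between them add up to the barrier of 18.0 kcal/mol in electronic energy above the separated molecules at B3LYP-D3(BJ)/def2-SVP in the gas phase.

Where does the step end? It ends at a -30.4 kcal/mol reaction energy between the separate, relaxed molecules of the two sides, in electronic energy at ωB97M-V/def2-TZVP//B3LYP-D3(BJ)/def2-SVP in the gas phase.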